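The reactant `O[c:8]1o[c:1]([OH:6])[cH:5][c:2]1O` is a five-membered ring with one ring oxygen between C1 and C8. C1 carries the hydroxyl oxygen O6, C8 and C2 each carry a hydroxyl group of their own, and C5 carries only a hydrogen.

Which bonds have to change? In the product `O[C:8]1([OH:6])[O+]=[C-:1][CH:5]=[C:2]1O` O6 sits on C8, which now bears two hydroxyl groups. C8-O6 forms and C1-O6 breaks. As drawn, the ring oxygen takes a positive formal charge and C1 a negative one. At the saddle point the reacting atoms form a ring of four atoms.

What would one expect from the structures alone? The forecaster pictured O6 passing over the ring oxygen and bound to both carbons at once. It reasoned that the gap between C1 and C8 would keep O6 at a long distance from each. The forecaster judged the charge-separated product to be costly, so the transition state should lie late. The forecaster inferred that C8-O6 should therefore be shorter and further along than C1-O6. The barrier was expected to lie above that of ordinary pericyclic steps.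

How long are the two bonds at the saddle point? In the optimised structure C1-O6 at the transition state, 1.77 Å, is shorter than C8-O6, 1.81 Å. For the forming bond, the blind forecast of 1.86 Å for C8-O6 at the transition state was 0.05 Å too long, which counts as a hit. The forecast of 2.02 Å for C1-O6 was 0.25 Å too long.

How far has each bond come? Here bond orders are Wiberg bond orders in the IAO basis and charges are IAO charges, at B3LYP-D3(BJ)/def2-SVP. The analysis finds that C8-O6 stands at 44% of its change in bond order at the transition state, while C1-O6 stands at 40% of its change in bond order. On the question of which bond is further along, the blind forecast that C8-O6 would be further along than C1-O6 at the transition state does not hold: C8-O6 and C1-O6 are about equally far along at the transition state. As to its place on the path, the saddle point is central. That is earlier than the forecaster expected.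

Where does the charge go? The migrating oxygen appears as O6 with a charge of -0.45 e at the reactant end of the path and as O6 with a charge of -0.50 e at the transition state. The carbon it leaves is C1 with a charge of 0.36 e at the reactant end of the path and C1 with a charge of -0.04 e at the transition state.

How high is the barrier, and where does the step end? Throughout, energies are given in electronic energy at ωB97M-V/def2-TZVP//B3LYP-D3(BJ)/def2-SVP in the gas phase, unless something else is named, and a barrier is counted from the minimum at the reactant end of the path. The calculation gives a barrier in electronic energy above the minimum at the reactant end of the path at ωB97M-V/def2-TZVP//B3LYP-D3(BJ)/def2-SVP in the gas phase that comes to 93.8 kcal/mol. The step ends with a 36.7 kcal/mol reaction energy in electronic energy between the minima at the two ends of the path at ωB97M-V/def2-TZVP//B3LYP-D3(BJ)/def2-SVP in the gas phase. Regarding the height, the blind forecast of 58.0 kcal/mol for the barrier in electronic energy above the minimum at the reactant end of the path at ωB97M-V/def2-TZVP//B3LYP-D3(BJ)/def2-SVP in the gas phase was 35.8 kcal/mol too low.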